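`C[C@@H:6]1[O:9][C:3](=O)[CH2:8][CH:5]=[C:1]1Br`

What has to be made and broken at C8-C3, C6-O9 and their neighbours in `C[C@@H:6]1[O:9][C:3](=O)[CH2:8][CH:5]=[C:1]1Br>>C/[CH:6]=[C:1](\Br)[CH:5]=[CH2:8].O=[C:3]=[O:9]`, and where does the shift of the barrier stand in its class? The step drawn here, read from left to right, is a retro-hetero-Diels-Alder loss of carbon dioxide from a 3,6-dihydro-2-pyranone to a diene. The reactant is a six-membered ring of C6, O9, C3, C8, C5 and C1, in which C3 carries a carbonyl oxygen, C8 is a methylene carbon, C5 carries one hydrogen, C1 carries the bromine, and C6, a stereocentre, carries a methyl group and one hydrogen. C8-C3 and C6-O9 break, and the ring opens into two molecules. O9-C3 rises to a double bond, and with the carbonyl oxygen on C3 this makes carbon dioxide. C8-C5 and C1-C6 each rise to a double bond, and C5-C1 drops to a single bond. All barriers rest on electronic energies from B3LYP-D3(BJ)/def2-SVP; nothing was optimised in a solvent model: the gas-phase geometries are kept, and the energy in such a model is computed on them as they are; a barrier is counted from the reactant at its lowest located minimum. The barrier of this step is 37.8 kcal/mol in the gas phase, 35.3 kcal/mol in a conductor-like polarizable continuum model of acetonitrile; the shift with the change of medium is -2.5 kcal/mol. In the class as counted, 493 steps, the barrier shifts by a median of -2.4 kcal/mol, in eight of ten steps by -4.2 kcal/mol to -0.8 kcal/mol; this step is one of the counted; it lies within that span. Where a further step of this class comes in, its barrier in the gas phase less 2.4 kcal/mol stands for the one in the conductor-like model of acetonitrile, plus or minus 1.8 kcal/mol, the span's greatest distance from the median; the margin speaks of the shift alone and leaves open whether the continuum model is right; the margin of this class is larger than half of its median shift (1.8 kcal/mol against 2.4 kcal/mol): in eight of ten counted steps the barrier shifts the same way, by -4.2 kcal/mol at one end and -0.8 kcal/mol at the other. With this step's own numbers the rule reads 37.8 kcal/mol less 2.4 kcal/mol, or 35.4 kcal/mol; in the conductor-like model of acetonitrile the calculation finds 35.3 kcal/mol, a distance of 0.1 kcal/mol, inside the margin; without the 2.4 kcal/mol of the rule the gap is 2.5 kcal/mol.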